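Bonds to make and break, by atom label, all in one drawing: `O=c1o[cH:3][cH:9][cH:7][cH:5]1.c1coc([CH:2]=[CH2:4])n1>>O=C1O[C@H:3]2[CH:9]=[CH:7][C@@H:5]1[C@H:2](c1ncco1)[CH2:4]2`. As drawn, from left to right, this step is a Diels-Alder reaction of a 2-pyrone with an alkene. C5-C2 and C3-C4 are the two bonds to make, and no bond breaks.

Partner one is the pyrone `O=c1[cH:5][cH:7][cH:9][cH:3]o1`, a six-membered ring holding one oxygen and a carbonyl carbon. Going round from that ring oxygen, the ring carbons are C3, C9, C7 and C5, each with one hydrogen, and C5 connects back to the carbonyl carbon. Note for later: of the two reacting ring ends, C3 carries the ring oxygen and C5 carries the carbonyl carbon.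

Partner two is the vinyl oxazole `[CH2:4]=[CH:2]c1ncco1`. C2 bears one hydrogen and the oxazole ring, attached through the ring carbon between its oxygen and nitrogen. C4 is a bare methylene end.

C2-C4 drops to a single bond. In the pyrone, C5-C7 and C9-C3 drop to single bonds, and C7-C9 rises to a double bond.

The product `O=C1O[C@H:3]2[CH:9]=[CH:7][C@@H:5]1[C@H:2](c1ncco1)[CH2:4]2` is bridged: a new six-membered carbon ring runs through C3, C9, C7, C5, C2 and C4, and the ester link spans C3 and C5. The oxazole now sits on a saturated C2.

Counted from the separated molecules: electronic energies, gas phase, geometries from B3LYP-D3(BJ)/def2-SVP throughout. From B3LYP/def2-SVP to B3LYP-D3(BJ)/def2-SVP this step's barrier goes from 22.7 kcal/mol to 12.6 kcal/mol: by -10.1 kcal/mol. For that change the class's median is -12.4 kcal/mol over 180 steps computed alike; eight of ten lie between -13.5 kcal/mol and -11.0 kcal/mol; this step lies over the upper end of that span. What to allow for on a next step of this class computed alike: 1.4 kcal/mol around the barrier at B3LYP/def2-SVP with the class's median added, as in eight of ten or more of these steps. With nothing added this step's barriers at B3LYP/def2-SVP and at B3LYP-D3(BJ)/def2-SVP lie 10.1 kcal/mol apart; the class's median added gives a sum of 10.3 kcal/mol, 2.3 kcal/mol away: outside the allowance. This step is not among the 180 steps counted.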